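`CCCC(CCC)[S@@H+:4][SiH2-:7]>>CCCC(CCC)[S:4][SiH3:7]`

`CCC(CC)[S@@H+:4][SiH2-:7]>>CCC(CC)[S:4][SiH3:7]`

Taken from left to right as drawn, each of the two reactions is a shift of a hydrogen from sulfur to silicon in the Lewis adduct of a silylene with a single thiol molecule, the second half of the insertion into the S-H bond, computed in the gas phase. In both reactions the reacting atoms are the same three: S4, Si7 and H4. On the left-hand side of each reaction, S4 carries a formal positive charge and is bonded to H4, to Si7 and to a carbon bearing two alkyl chains, while Si7 carries a formal negative charge and two hydrogens. The right-hand side of each reaction is a neutral molecule. It has the Si7-H4 bond, which the left-hand side lacks, and the S4-H4 bond is gone. The one changed group is the alkyl chain: the carbon bonded to S4 bears two propyl chains in the propyl member and two ethyl chains in the ethyl member. On both sides of each reaction, these chains stand on that carbon, next to S4, with one atom between them and S4 and two between them and Si7.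

Reactants and products keep the structures optimised at B3LYP-D3(BJ)/def2-SVP, at whichever level their energy is computed; one definition serves both members: right-hand side less left-hand side, taken between the reactant and the product, each at its lowest located minimum; which member has the lower, that is the more negative, reaction energy is said only for differences above 1.0 kcal/mol; only the level changes; the reaction energies stay electronic and in the gas phase. The reaction energies at M06-2X/def2-TZVP are -45.3 kcal/mol (the propyl member) and -43.9 kcal/mol (the ethyl member): the propyl member is lower in reaction energy by 1.4 kcal/mol. Taken at ωB97M-V/def2-TZVP, the reaction energy is -44.5 kcal/mol in the propyl member's case and -43.5 kcal/mol in the ethyl member's; neither is named as the lower, since 1.0 kcal/mol is too close to call. Subtracting the propyl member's reaction energy from the ethyl member's gives the energy of a formal exchange: the ethyl member's reaction forwards, the propyl member's backwards. The step from M06-2X/def2-TZVP to ωB97M-V/def2-TZVP changes the reaction energy of the propyl member by +0.8 kcal/mol and that of the ethyl member by +0.4 kcal/mol; with its sign, the difference is +1.4 kcal/mol before and +1.0 kcal/mol after the change, 0.4 kcal/mol apart. For this class the count runs over 123 pairs, which draw on 117 reactions: 0.1 kcal/mol is the median size of a difference's change, 0.6 kcal/mol that of a reaction energy's shift; in eight pairs out of ten the change is 0.3 kcal/mol or less; a lower member can be named at M06-2X/def2-TZVP in 66 pairs: at ωB97M-V/def2-TZVP the same member is lower in 60, the other in none, and the call is too close in 6; the pairs counted for the class include this pair. For one more pair from the class, take the difference at ωB97M-V/def2-TZVP to be its value at M06-2X/def2-TZVP: within 0.3 kcal/mol of that value eight times out of ten; in 60 of the 66 ranked pairs the lower member stays the same; single reaction energies are shifted at least twice as much, 0.6 kcal/mol against 0.1 kcal/mol in the median; the accuracy of either level is not what these counts test. This pair's own difference changes by 0.4 kcal/mol between the two settings, outside the rule's 0.3 kcal/mol; the propyl member lies lower at M06-2X/def2-TZVP, while at ωB97M-V/def2-TZVP no lower member can be named.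

How often such an estimate holds was counted on some computed cases of the class; for further cases it may hold less often.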